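`FC(F)(F)/[CH:7]=[CH:5]/[CH:4]=[CH2:9].NC(=O)[CH:1]=[CH2:3]`

Both reactions join the diene `[CH2:9]=[CH:4]/[CH:5]=[CH:7]/C(F)(F)F`, with a trifluoromethyl group on its end carbon C7, to a terminal alkene that carries a carbonyl group on C1. The carbamoyl member uses the alkene `[CH2:3]=[CH:1]C(N)=O`, and the formyl member uses the alkene `[CH2:3]=[CH:1]C=O`. Two bonds form, C9-C3 between the methylene ends and C7-C1 between the two substituted carbons, and a ring of six atoms closes. Then C4-C5 rises to a double bond, while C9-C4, C5-C7 and C3-C1 each drop to a single bond. The one change stands directly on C1, an atom that gains a bond. The carbamoyl group has a nitrogen on its carbonyl carbon, where the formyl group has a hydrogen.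

The forecaster reasoned that the main stabilising interaction would be a flow of electron density from the diene toward the alkene. It reasoned that this flow would scale with how strongly the carbonyl group pulled on the alkene. The forecaster argued that the nitrogen lone pair of the amide would feed density back into its carbonyl, and that the aldehyde would be the stronger acceptor. The forecaster expected the formyl member to have the lower barrier, by a gap that the electron-poor diene would compress.

What follows is electronic energy at ωB97M-V/def2-TZVP on geometries from B3LYP-D3(BJ)/def2-SVP in the gas phase wherever nothing else is named, with each barrier counted from the separated molecules. Each member's transition state is the exo one; the endo paths are not compared here. The blind forecast that the formyl member would have the lower barrier does not hold: the barrier in electronic energy above the separated molecules at ωB97M-V/def2-TZVP//B3LYP-D3(BJ)/def2-SVP in the gas phase for the carbamoyl member, 16.5 kcal/mol, is lower than that for the formyl member, 18.0 kcal/mol. On the size of the gap, the blind forecast of 2.0 kcal/mol for the gap by which the formyl member would lie below the other, both barriers taken in electronic energy above the separated molecules at ωB97M-V/def2-TZVP//B3LYP-D3(BJ)/def2-SVP in the gas phase, came out 3.5 kcal/mol too large. Set member against member, the barrier in electronic energy above the separated molecules at ωB97M-V/def2-TZVP//B3LYP-D3(BJ)/def2-SVP in the gas phase of the carbamoyl member lies 1.5 kcal/mol below that of the formyl member.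

The transition states come next, and by bond order is meant the Wiberg bond order in the IAO basis, by charge the IAO charge, at B3LYP-D3(BJ)/def2-SVP. The transition state is early in both members. The varied group stands on C1. The bond to ask about is therefore C7-C1, the new bond at that atom. In the calculation, at the transition state of the formyl member, C7-C1 is less advanced than C9-C3. Likewise, C9-C3 is further along than C7-C1 at the transition state of the carbamoyl member. For the two new bonds and their four carbons, the two members are about the same in the share of its change in bond order that C9-C3 has made, the share of its change in bond order that C7-C1 has made, the charge on C9, the charge on C7, the charge on C3 and the charge on C1, all at the transition state. At the end of the step, the reaction energy in electronic energy between the separate, relaxed molecules of the two sides at ωB97M-V/def2-TZVP//B3LYP-D3(BJ)/def2-SVP in the gas phase for the formyl member, -46.7 kcal/mol, is higher than that for the carbamoyl member, -49.0 kcal/mol. For a second reading of the two barriers, the barrier in electronic energy above the separated molecules at B3LYP-D3(BJ)/def2-SVP in the gas phase for the carbamoyl member, 8.3 kcal/mol, is lower than that for the formyl member, 10.1 kcal/mol.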